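I start with what is drawn. The reactant is `[H]/N=[C:6](\N)[C:1](=C)/[C:2](N)=[N:9]/[H]`. C1 sits in the middle. It carries a terminal methylene group by a double bond, and it carries two carbons, C6 and C2. C6 bears an amino group and an imino group. C2 bears an amino group too, and its imino nitrogen is N9. The product is `[H]/N=[C:6](\N)[NH:9][C:2](N)=[C:1]=C`. There C6 hangs on N9, and C1 is the middle carbon of a cumulated pair of double bonds.

Now the bonds. C6-N9 forms. C6-C1 breaks. C2-C1 rises to a double bond. C2-N9 drops to a single bond. The reacting atoms C6, C1, C2 and N9 make a ring of four atoms at the transition state. So the group on C6 walks across a three-atom unit, from the carbon end to the nitrogen end.

What would one expect from the structures alone? The forecaster reasoned that nothing outside the molecule helps, so C6 should have to let go of C1 while it reaches for N9. It thought that a four-membered array supports this poorly, and it expected the barrier to be set accordingly. The forecaster pictured a single continuous passage through one transition state. The forecaster judged the cumulated product costly to make, so the transition state should look like the product side. The forecaster assumed that C6-C1 is the weakest link and that its loosening would free a fragment steadied by its two nitrogens. It therefore expected the stretching of the old bond to come ahead of the closing of the new one.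

Now I walk the path. I fix my conventions: unless something else is named, an energy here is an electronic energy at B3LYP-D3(BJ)/def2-SVP in the gas phase, and a barrier is counted from the minimum at the reactant end of the path. One more: by bond order is meant the Wiberg bond order in the IAO basis, by charge the IAO charge.

I begin at the reactant end of the stretch and look at the gap between C6 and N9 and at the old bond to C1: at 1% of the stretch of the path in which the bonds change the electronic energy at B3LYP-D3(BJ)/def2-SVP in the gas phase is 27.6 kcal/mol above the minimum at the reactant end of the path, with C6-N9 at 2.20 Å (bond order 0.06), C6-C1 at 1.56 Å (0.93).

Next I want the top. Where does it sit? In the calculation, the transition state lies at 51% of the stretch of the path in which the bonds change. I look at the same two bonds there: at 51% of the stretch of the path in which the bonds change the electronic energy at B3LYP-D3(BJ)/def2-SVP in the gas phase is 70.3 kcal/mol above the minimum at the reactant end of the path, with C6-N9 at 1.56 Å (bond order 0.77), C6-C1 at 1.85 Å (0.55). On the position of the saddle point, the blind forecast that the transition state would be late does not hold: judged by how far the bond changes have come, the transition state is central.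

How high is it? The path's own top corresponds to a 70.3 kcal/mol barrier in electronic energy above the minimum at the reactant end of the path at B3LYP-D3(BJ)/def2-SVP in the gas phase. The single point on the same geometry yields a 70.0 kcal/mol barrier in electronic energy above the minimum at the reactant end of the path at ωB97M-V/def2-TZVP//B3LYP-D3(BJ)/def2-SVP in the gas phase. As for the height, the blind forecast of 48.0 kcal/mol for the barrier in electronic energy above the minimum at the reactant end of the path at B3LYP-D3(BJ)/def2-SVP in the gas phase lies 22.3 kcal/mol under the calculated value.

Which of the two bonds moves when? For the new bond, C6-N9 is half changed at 34% of the stretch of the path in which the bonds change. For the old bond, C6-C1 is half changed at 54% of that stretch. The blind forecast that C6-C1 would change before C6-N9 along the path does not hold: along the path C6-N9 changes before C6-C1.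

Do the changes come in one sweep or in separate parts? The forecast that the path would run in one stage holds: along the path the bonds change in one stage.

I finish at the product end and check where C6 now stands relative to N9 and C1: at 100% of the stretch of the path in which the bonds change the electronic energy at B3LYP-D3(BJ)/def2-SVP in the gas phase is 42.3 kcal/mol above the minimum at the reactant end of the path, with C6-N9 at 1.44 Å (bond order 0.98), C6-C1 at 2.56 Å (0.02).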